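`C[Si](C)(C)[C@H:3]1[C:4](=O)[CH:5]=[C:2]1c1ccoc1`

Apart from the opposite handedness drawn at C3, which is arbitrary and does not affect the energies, the one change between the two structures is the group on C2: `C[Si](C)(C)[C@H:3]1[C:4](=O)[CH:5]=[C:2]1c1ccoc1` carries a 3-furyl ring there, and `COC[C:2]1=[CH:5][C:4](=O)[C@H:3]1[Si](C)(C)C` carries a methoxymethyl group. The rest is shared: a ring of four carbons, C2, C3, C4 and C5, with a ketone at C4, a trimethylsilyl group on C3 and a double bond between C2 and C5.

Reading across the reaction arrow, C4-C3 breaks and the ring opens. C2-C3 rises to a double bond, C4-C5 rises to a double bond, and C5-C2 drops to a single bond. The open chain ends in a ketene at C4. The varied group stands on C2, an atom that is not on the breaking bond but sits next to it, and two of the bonds at C2 change their order.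

That leaves plain questions. How high is the barrier with each group? How far has the breaking bond gone at each saddle point? Where does each member end up?

For the energies, barriers are counted from the reactant at its lowest located minimum; unless something else is named they are given in electronic energy, in the gas phase, at ωB97M-V/def2-TZVP//B3LYP-D3(BJ)/def2-SVP. In the calculation, going from the methoxymethyl member to the 3-furyl member raises the barrier in electronic energy above the reactant at its lowest located minimum at ωB97M-V/def2-TZVP//B3LYP-D3(BJ)/def2-SVP in the gas phase by 1.2 kcal/mol, from 23.2 kcal/mol to 24.4 kcal/mol.

Now to each transition state, and to the bond that has to break. How much of its change has C4-C3 made in each member, and what charge do C4 and C3 carry there? The bond orders are of Wiberg's kind, in the IAO basis and the charges are IAO charges, at B3LYP-D3(BJ)/def2-SVP. Set side by side, the two members are about the same in the share of its change in bond order that C4-C3 has made, the charge on C4 and the charge on C3, all at the transition state.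

Next, the open chains at the end of the step. Here the calculation finds that the reaction energy in electronic energy between the separate, relaxed molecules of the two sides at ωB97M-V/def2-TZVP//B3LYP-D3(BJ)/def2-SVP in the gas phase for the 3-furyl member, 3.7 kcal/mol, is higher than that for the methoxymethyl member, -2.5 kcal/mol.

The barriers can also be read off the geometry optimisation itself, where the barrier in electronic energy above the reactant at its lowest located minimum at B3LYP-D3(BJ)/def2-SVP in the gas phase for the methoxymethyl member, 21.7 kcal/mol, and that for the 3-furyl member, 22.3 kcal/mol, are about the same.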